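At the reactant end of the path two separate molecules lie side by side: `C[CH:8]=[N+:1]=[N-:2]`, whose carbon C8 carries a methyl group and is joined through N1 to the terminal nitrogen N2, and `CC(=O)O[CH:3]=[C:9](C)C`, in which C3 bears the acetoxy group and C9 bears two methyl groups. The product, `CC(=O)O[C@@H:3]1[N:2]=[N:1][C@H:8](C)[C:9]1(C)C`, is a single ring of five atoms, in which C3 and N2 are neighbours, as are C8 and C9. Reading the drawn structures against each other, two bonds form: C8-C9 is a new bond between the two carbon ends, and N2-C3 is a new bond between the terminal nitrogen and the oxygen-bearing carbon. Within the alkene partner, C9-C3 drops to a single bond, and within the diazo partner C8-N1 drops to a single bond. The whole reaction is `C[CH:8]=[N+:1]=[N-:2].CC(=O)O[CH:3]=[C:9](C)C>>CC(=O)O[C@@H:3]1[N:2]=[N:1][C@H:8](C)[C:9]1(C)C`.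

Three questions are open for this case. How high is the barrier? Where along the bond changes does the transition state lie? And does the path show one stage of bond change or several?

Conventions are needed for what comes next: the level is B3LYP-D3(BJ)/def2-SVP in the gas phase and the energies are given in electronic energy, unless something else is named; a barrier is counted from the complex of the two partners. Further, the charges are IAO charges and the bond orders are of Wiberg's kind, in the IAO basis.

On the shape of the path, along the path the bonds change in one stage. The reacting atoms N1, N2, C3, C9 and C8 form a ring of five atoms at the transition state, and the two contacts that close this ring are the thing to look at there. In the calculation, at 38% of the stretch of the path in which the bonds change the electronic energy at B3LYP-D3(BJ)/def2-SVP in the gas phase is 22.1 kcal/mol above the complex of the two partners, with C8-C9 at 2.26 Å (bond order 0.34), N2-C3 at 2.27 Å (0.30). This is the top of the profile, for which the computed path has a barrier in electronic energy above the complex of the two partners at B3LYP-D3(BJ)/def2-SVP in the gas phase that comes to 22.1 kcal/mol. A single-point energy on the same geometries yields a barrier in electronic energy above the complex of the two partners at ωB97M-V/def2-TZVP//B3LYP-D3(BJ)/def2-SVP in the gas phase that comes to 24.1 kcal/mol. As to the position of this point, judged by how far the bond changes have come, the transition state is early.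

What the calculation offers on the progress of each new bond is a midpoint. For the carbon-carbon contact, C8-C9 reaches half of its change at 47% of the stretch of the path in which the bonds change; for the nitrogen-carbon contact, N2-C3 reaches half of its change at 53% of that stretch.

Beyond the top, the same two distances and their bond orders remain the quantities to watch, now beside the energy relative to the starting complex. On the product side of the profile, at 75% of the stretch of the path in which the bonds change the electronic energy at B3LYP-D3(BJ)/def2-SVP in the gas phase is 2.6 kcal/mol above the complex of the two partners, with C8-C9 at 1.82 Å (bond order 0.82), N2-C3 at 1.92 Å (0.71).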